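In `COC(=O)[N:7]=[N+:3]=[N-:4].CCC/[CH:2]=[CH:9]\C>>CCC[C@H:2]1[N:7](C(=O)OC)[N:3]=[N:4][C@H:9]1C`, two bonds have to be made, N7-C2 and N4-C9, and N7-N3 and C2-C9 each drop to a single bond. The product ring has five atoms: C2, N7, N3, N4 and C9. C2 carries the propyl chain, C9 the methyl group and N7 the methyl ester group.

As drawn, from left to right, this step is a 1,3-dipolar cycloaddition of an azide to an alkene.

Where does the geometry come from? The saddle point and the minima on both sides were optimised at B3LYP-D3(BJ)/def2-SVP, and the reacting atoms at that saddle point form a ring of five atoms. Every other level here is a single point on those structures.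

How high is the barrier at the geometry's own level? The setting, unless another is named: electronic energy, B3LYP-D3(BJ)/def2-SVP, the gas phase, with a barrier measured from the separated molecules. In the calculation, the saddle point carries a 12.3 kcal/mol barrier in electronic energy above the separated molecules at B3LYP-D3(BJ)/def2-SVP in the gas phase.

What does the same saddle point give at the other levels? The first single point on these structures yields a 12.8 kcal/mol barrier in electronic energy above the separated molecules at PBE0-D3(BJ)/def2-SVP//B3LYP-D3(BJ)/def2-SVP in the gas phase. With the basis set changed, the second yields a 16.4 kcal/mol barrier in electronic energy above the separated molecules at PBE0-D3(BJ)/def2-TZVP//B3LYP-D3(BJ)/def2-SVP in the gas phase. The third names another functional and yields a 22.6 kcal/mol barrier in electronic energy above the separated molecules at M06-2X/def2-TZVP//B3LYP-D3(BJ)/def2-SVP in the gas phase.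

What of the two minima, the separate reactants and the product ring? The geometry's own level gives a reaction energy of -30.8 kcal/mol in electronic energy between the separate, relaxed molecules of the two sides at B3LYP-D3(BJ)/def2-SVP in the gas phase. The first single point yields a reaction energy of -38.1 kcal/mol in electronic energy between the separate, relaxed molecules of the two sides at PBE0-D3(BJ)/def2-SVP//B3LYP-D3(BJ)/def2-SVP in the gas phase. The second comes out with a reaction energy of -32.6 kcal/mol in electronic energy between the separate, relaxed molecules of the two sides at PBE0-D3(BJ)/def2-TZVP//B3LYP-D3(BJ)/def2-SVP in the gas phase. The third comes out with a reaction energy of -30.2 kcal/mol in electronic energy between the separate, relaxed molecules of the two sides at M06-2X/def2-TZVP//B3LYP-D3(BJ)/def2-SVP in the gas phase.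

What separates each single point from the geometry's own level at the saddle point? Taking them in the same order, in electronic energy in the gas phase, the change from B3LYP-D3(BJ)/def2-SVP to PBE0-D3(BJ)/def2-SVP//B3LYP-D3(BJ)/def2-SVP moves the barrier, counted from the separated molecules, by 0.5 kcal/mol: the two values count as about the same. For the second single point, in electronic energy in the gas phase, the change from B3LYP-D3(BJ)/def2-SVP to PBE0-D3(BJ)/def2-TZVP//B3LYP-D3(BJ)/def2-SVP raises the barrier, counted from the separated molecules, by 4.1 kcal/mol. And for the third, in electronic energy in the gas phase, the change from B3LYP-D3(BJ)/def2-SVP to M06-2X/def2-TZVP//B3LYP-D3(BJ)/def2-SVP raises the barrier, counted from the separated molecules, by 10.3 kcal/mol.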